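`O=c1o[cH:2][cH:5][cH:3][c:1]1Cl.c1ccc([C:6]#[CH:7])nc1>>O=C1O[C@H:2]2[CH:5]=[CH:3][C@:1]1(Cl)[C:6](c1ccccn1)=[CH:7]2`

`O=c1o[cH:2][cH:5][cH:3][c:1]1C(F)(F)F.c1ccc([C:6]#[CH:7])nc1>>O=C1O[C@@H:2]2[CH:5]=[CH:3][C@@:1]1(C(F)(F)F)[C:6](c1ccccn1)=[CH:7]2`

Read from left to right, both reactions drawn here are of one class: each is a Diels-Alder reaction of a 2-pyrone with an alkyne.

The chloro member and the trifluoromethyl member start from the same alkyne and the same pyrone ring. The pyrone is a six-membered ring. Its atoms run from the carbonyl carbon through the ring oxygen to C2, then C5, C3 and C1, and back to the carbonyl carbon. The diene is the chain C1, C3, C5 and C2, with C1-C3 and C5-C2 as its double bonds. The alkyne has a hydrogen on C7 and a pyridine ring on C6, joined through the carbon beside the pyridine nitrogen.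

In both members, C1-C6 forms and C2-C7 forms, and no bond breaks as drawn. C1-C3 and C5-C2 each drop to a single bond, C3-C5 rises to a double bond, and C6-C7 drops to a double bond.

The one change is the group on C1: a chlorine atom in the chloro member, a trifluoromethyl group in the trifluoromethyl member. It sits directly on C1, a reacting atom that takes the new bond to C6. The carbonyl carbon and C3 are the ring neighbours of C1.

Each product is a bridged lactone. C1 and C2 are linked by three bridges: one through the carbonyl carbon and ring oxygen, one through C3 and C5, and one through C6 and C7. C1 keeps its chlorine atom or trifluoromethyl group, and C6 keeps the pyridine ring.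

The numbers compared are barriers at B3LYP-D3(BJ)/def2-SVP in the gas phase; both kinds of energy rest on the geometries computed at B3LYP-D3(BJ)/def2-SVP, and the harmonic frequencies are computed there too; for either member a barrier is the height above the separated molecules; which barrier is the lower is said only for gaps over 1.0 kcal/mol; 298.15 K and 1 atm, ideal gas, are the conditions of the free energies; at the saddle point the two molecules move as one: of two molecules' translation and rotation only one molecule's is left, and the free energy counts that loss where the electronic energy does not.

The chloro member's barrier stands at 12.3 kcal/mol and the trifluoromethyl member's at 14.2 kcal/mol in electronic energy; the chloro member's is the lower by 1.9 kcal/mol.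

The chloro member comes to a barrier of 26.2 kcal/mol in free energy, the trifluoromethyl member to one of 28.2 kcal/mol; the chloro member's is the lower by 2.0 kcal/mol.

From electronic energy to free energy the chloro member's barrier moves by +13.9 kcal/mol and the trifluoromethyl member's by +14.0 kcal/mol; with its sign, as the trifluoromethyl member's barrier less the chloro member's, the gap reads +1.9 kcal/mol and then +2.0 kcal/mol: a move of 0.1 kcal/mol.

For the 533 pairs counted in this class, which 315 reactions make up, by size, the median move is 13.3 kcal/mol for a barrier and 0.6 kcal/mol for a gap, and eight gaps of ten move by 1.9 kcal/mol or less; the order that is called in electronic energy, in 344 pairs, stands in free energy in 265, is turned round in 4 and is too close to call in 75; this pair is one of those counted.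

If a further pair of this class is in question, carry the gap over from electronic energy to free energy unchanged and allow 1.9 kcal/mol, which covers eight cases of ten; the barriers themselves move at least twice as far: 13.3 kcal/mol in the median against 0.6 kcal/mol; these numbers are on the change of the kind of energy alone, not on how true the harmonic treatment is.

Worked on this pair: a move of 0.1 kcal/mol, within the 1.9 kcal/mol that eight of ten keep; the pair's order holds: the chloro member has the lower barrier in electronic energy and in free energy.

How often such an estimate holds was counted on some computed cases of the class; for further cases it may hold less often.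

B3LYP-D3(BJ)/def2-SVP puts the electronic barriers too low: on the same geometries ωB97M-V/def2-TZVP gives 19.5 kcal/mol for the chloro member and 22.7 kcal/mol for the trifluoromethyl member.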